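On the left of `c1ccc(OC[CH2:8][N+:7]#[C-:9])cc1>>c1ccc(OC[CH2:8][C:9]#[N:7])cc1` a phenyl ring carries an ether oxygen, and that oxygen carries a two-carbon chain whose end, C8, is a methylene group bonded to N7.

The step drawn here, read from left to right, is a rearrangement of an isocyanide to a nitrile.

C8 bears two hydrogens and one other carbon, the methylene group that holds the ether oxygen. That oxygen stands two bonds from C8, and the phenyl ring sits on its other side. The ring has six carbons, and none of them changes its bonds between the two structures as drawn. N7 stands between C8 and C9, joined to C8 by a single bond and to C9 by a triple bond. C9 is the end of the molecule and bears nothing else. As drawn, N7 carries a formal positive charge and C9 a formal negative charge, on two neighbouring atoms.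

Two bonds change. C8-N7 breaks, and C8-C9 forms. Both have C8 at one end, and its two hydrogens stay on it. N7 and C9 remain joined to each other by a triple bond on both sides of the arrow, and what differs is which of the pair holds the chain. No atom enters or leaves, and everything from C8 out through the ether oxygen to the phenyl ring is drawn alike on both sides.

In the product the new bond is C8-C9: C9 now bears C8 and N7, N7 bears C9 alone and ends the molecule as the nitrogen of a cyano group, and neither atom carries a formal charge.

On geometries from B3LYP-D3(BJ)/def2-SVP throughout: electronic energies in the gas phase, with barriers from the reactant at its lowest located minimum. The barrier of this step: 43.9 kcal/mol at B3LYP-D3(BJ)/def2-SVP; 38.3 kcal/mol at ωB97M-V/def2-TZVP; the move, -5.6 kcal/mol. The 192 steps of its class computed alike show -5.0 kcal/mol in the median for that change, eight of ten between -5.7 kcal/mol and -4.8 kcal/mol: this step lies inside that span. For a next step of this class computed alike: add the class's median to the barrier at B3LYP-D3(BJ)/def2-SVP and allow for 0.7 kcal/mol: so near the sum came to the barrier at ωB97M-V/def2-TZVP in eight of ten or more of these steps. On this step itself 43.9 kcal/mol with the median added gives 38.9 kcal/mol, 0.6 kcal/mol from the 38.3 kcal/mol at ωB97M-V/def2-TZVP: within that allowance.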